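Looking at `FC(=C\c1ccccc1)/[CH:2]=[CH:6]\[CH:5]=[CH:1]/[CH3:8]>>F/C(=C\c1ccccc1)[CH2:2]/[CH:6]=[CH:5]\[CH:1]=[CH2:8]`, how high is the barrier, and what does the transition state look like?

The forecaster pictured the reactant as one conjugated chain that ran from the diene through C2 into the fluorine-bearing alkene and on to the phenyl ring. Let us read the drawing with that picture beside it. The step drawn here, read from left to right, is a [1,5]-sigmatropic hydrogen shift. H8 sits on C8, the methyl carbon at one end of the diene, and C2 stands at the other end, bonded to the carbon that bears the fluorine. H8-C8 breaks and H8-C2 forms. C1-C5 drops to a single bond and C6-C2 drops to a single bond, while C8-C1 rises to a double bond and C5-C6 rises to a double bond. In the product C2 carries two hydrogens and is a saturated carbon between the new diene and the fluorinated alkene.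

From there the forecaster reasoned that a saturated C2 would cut the conjugated system in two. It argued that the fluorinated alkene and its phenyl ring would be isolated from the new diene. The forecaster concluded that the step would cost energy and that the substitution would raise the barrier somewhat. It thought the barrier would come from bending H8 toward C2 while the bond to C8 partly broke. The fluorine was thought to be remote from H8 and to act mostly through the lost conjugation. The transition state should then lean toward the product, with the forming bond to C2 somewhat shorter than the breaking bond to C8. The forecaster concluded with one figure for the barrier and one for each of the two bonds to H8, and it judged the transition state to be late.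

Now to the calculation, starting with the height of the climb. Energies are given in free energy (harmonic, 1 M) at ωB97M-V/def2-TZVP//B3LYP-D3(BJ)/def2-SVP in the gas phase, unless something else is named, and a barrier is counted from the reactant at its lowest located minimum. For the shift of H8 the calculation gives a barrier in free energy (harmonic, 1 M) above the reactant at its lowest located minimum at ωB97M-V/def2-TZVP//B3LYP-D3(BJ)/def2-SVP in the gas phase that comes to 38.7 kcal/mol. The blind forecast of 39.0 kcal/mol for the barrier in free energy (harmonic, 1 M) above the reactant at its lowest located minimum at ωB97M-V/def2-TZVP//B3LYP-D3(BJ)/def2-SVP in the gas phase lies 0.3 kcal/mol over the calculated value and counts as a hit. The structure at the top of that climb has a single imaginary frequency of 1515i cm-1, and the path has a single stage.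

Next come the two bonds to H8, one at a time. The bond that breaks appears as H8-C8 at 1.10 Å at the reactant end of the path and then as H8-C8 at 1.44 Å at the transition state. The forecast of 1.48 Å for H8-C8 is 0.04 Å longer than the calculated value and counts as a hit. Across the hydrogen, the forming bond stands as H8-C2 at 1.10 Å at the product end of the path and as H8-C2 at 1.46 Å at the transition state. The forecast of 1.38 Å for H8-C2 is 0.08 Å shorter than the calculated value and counts as a hit.

What do the atoms and the carbon chain look like along the way? By bond order is meant the Wiberg bond order in the IAO basis, by charge the IAO charge, at B3LYP-D3(BJ)/def2-SVP. The two carbons at the ends of the hydrogen's path carry these charges: the methyl carbon appears as C8 with a charge of -0.39 e at the reactant end of the path and C8 with a charge of -0.34 e at the transition state, and its partner as C2 with a charge of -0.17 e at the reactant end of the path and C2 with a charge of -0.23 e at the transition state. The hydrogen itself appears as H8 with a charge of 0.14 e at the reactant end of the path and H8 with a charge of 0.14 e at the transition state. In the carbon chain, the bonds that end up double appear as C8-C1 with a bond order of 1.43 and C5-C6 with a bond order of 1.53. The two that end up single appear as C1-C5 with a bond order of 1.39 and C6-C2 with a bond order of 1.28. The two bonds to the hydrogen come out as H8-C2 with a bond order of 0.44 and H8-C8 with a bond order of 0.46.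

That leaves the question of where on the path the transition state sits. H8-C2 stands at 47% of its change in bond order, and H8-C8 stands at 52% of its change in bond order. On average the two forming and breaking bonds stand at 50% of their change in bond order. The blind forecast that the transition state would be late does not hold: the transition state is central.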